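`Cl[C:4]([CH:1]=[CH2:6])=[CH2:2].COC(=O)[C:8](CO)=[CH2:5]`

Two bonds have to be made here: C6-C8 forms and C2-C5 forms. No bond is broken outright. Within the diene `Cl[C:4]([CH:1]=[CH2:6])=[CH2:2]`, C6-C1 drops to a single bond, C4-C2 drops to a single bond, and C1-C4 rises to a double bond. In the alkene `COC(=O)[C:8](CO)=[CH2:5]`, C8-C5 drops to a single bond. C4 carries the chlorine; C8 carries both the ester group and the hydroxymethyl group. The product `COC(=O)[C@@:8]1(CO)[CH2:6][CH:1]=[C:4](Cl)[CH2:2][CH2:5]1` is a six-membered carbocycle in which C8 has become a quaternary stereocentre.

What has to be known about the saddle point before any energy is quoted? The calculation locates it with the reacting atoms in a ring of six, the diene s-cis and the approach endo. That geometry, and those of the minima on both sides, were optimised at B3LYP-D3(BJ)/def2-SVP in the gas phase. Each further level is a single point on those same structures.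

A sceptic then asks what a quoted barrier for this step is worth. How far does the number depend on the level named beside it? What does the dispersion term contribute? What does a change of basis set do, and what a change of method and basis set at once?

A convention comes ahead of any energy: what follows is electronic energy at B3LYP-D3(BJ)/def2-SVP in the gas phase wherever nothing else is named, with each barrier counted from the separated molecules.

The dispersion term is the nearest thing to check, and at B3LYP-D3(BJ)/def2-SVP, in electronic energy, the D3(BJ) dispersion term lowers the barrier, counted from the separated molecules, by 10.7 kcal/mol.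

Next come the two other basis sets with the method kept. For the Pople-type one, going from B3LYP-D3(BJ)/def2-SVP to B3LYP-D3(BJ)/6-31G(d)//B3LYP-D3(BJ)/def2-SVP, in electronic energy in the gas phase, moves the barrier, counted from the separated molecules, by 0.1 kcal/mol, which counts as about the same. For the triple-zeta one, going from B3LYP-D3(BJ)/def2-SVP to B3LYP-D3(BJ)/def2-TZVP//B3LYP-D3(BJ)/def2-SVP, in electronic energy in the gas phase, raises the barrier, counted from the separated molecules, by 5.5 kcal/mol.

Then the two levels that change both parts of the name. In the calculation, going from B3LYP-D3(BJ)/def2-SVP to M06-2X/6-311+G(d,p)//B3LYP-D3(BJ)/def2-SVP, in electronic energy in the gas phase, raises the barrier, counted from the separated molecules, by 5.5 kcal/mol. For the remaining level, going from B3LYP-D3(BJ)/def2-SVP to ωB97X-D/6-311+G(d,p)//B3LYP-D3(BJ)/def2-SVP, in electronic energy in the gas phase, raises the barrier, counted from the separated molecules, by 7.1 kcal/mol.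

Which barriers stand behind these shifts? The full set belongs side by side, each number tied to its level: on the geometries optimised at B3LYP-D3(BJ)/def2-SVP, the saddle point's and those of the minima on both sides, the barrier in electronic energy above the separated molecules in the gas phase comes to 9.3 kcal/mol at B3LYP-D3(BJ)/def2-SVP, 20.0 kcal/mol at B3LYP/def2-SVP, 9.3 kcal/mol at B3LYP-D3(BJ)/6-31G(d), 14.8 kcal/mol at B3LYP-D3(BJ)/def2-TZVP, 14.7 kcal/mol at M06-2X/6-311+G(d,p) and 16.4 kcal/mol at ωB97X-D/6-311+G(d,p).

How does the energy of the whole reaction come out at the same levels? With the geometry's own method the computed result is a reaction energy of -48.4 kcal/mol in electronic energy between the separate, relaxed molecules of the two sides at B3LYP-D3(BJ)/def2-SVP in the gas phase. Leaving the dispersion term out yields a reaction energy of -39.1 kcal/mol in electronic energy between the separate, relaxed molecules of the two sides at B3LYP/def2-SVP//B3LYP-D3(BJ)/def2-SVP in the gas phase. The Pople-type basis set brings a reaction energy of -48.3 kcal/mol in electronic energy between the separate, relaxed molecules of the two sides at B3LYP-D3(BJ)/6-31G(d)//B3LYP-D3(BJ)/def2-SVP in the gas phase. The triple-zeta single points give a reaction energy of -39.4 kcal/mol in electronic energy between the separate, relaxed molecules of the two sides at B3LYP-D3(BJ)/def2-TZVP//B3LYP-D3(BJ)/def2-SVP in the gas phase. One of the two remaining levels has a reaction energy of -49.3 kcal/mol in electronic energy between the separate, relaxed molecules of the two sides at M06-2X/6-311+G(d,p)//B3LYP-D3(BJ)/def2-SVP in the gas phase. The series closes with a reaction energy of -50.3 kcal/mol in electronic energy between the separate, relaxed molecules of the two sides at ωB97X-D/6-311+G(d,p)//B3LYP-D3(BJ)/def2-SVP in the gas phase.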